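Start with the groups that sit on and next to the reacting atoms, and read them off this step as drawn: `[H]/[N:3]=[C:9](\C)C[NH:5][C:7](=O)O>>C[C@@:9]1([NH:3][C:7](=O)O)C[NH:5]1`. Its class: steps of two public data sets, computed anew, in which bonds between the same elements form, break and change their order in the same pattern.

What do you have on the left? One open-chain molecule, with an imine at one end. N3 carries a hydrogen and is double-bonded to C9. C9 bears a methyl group and a methylene carbon. Follow that methylene carbon and you come to N5, which carries one hydrogen and is also joined to C7. And what is C7? It is the carbon of a carbamic acid group, holding a carbonyl oxygen and a hydroxyl group. You can see, then, that N5 and C9 are linked through the methylene carbon alone, while N3 and C7 have no direct bond on the left.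

Which bonds have to change? Look at the labels on the two sides and you can name them. The bond N5-C9 forms. The bond C7-N3 forms. The bond N5-C7 breaks. The bond C9-N3 drops to a single bond. The carbamic acid group has therefore changed its nitrogen, passing from N5 to N3, with its carbonyl oxygen and hydroxyl group still on C7. At the saddle point, the reacting atoms N3, C9, N5 and C7 form a ring of four atoms.

What is new on the right? A three-membered ring of C9, the methylene carbon and N5. C9 now bears the methyl group and N3 as well, and N3 bears one hydrogen and the carbamic acid group.

The geometries come from B3LYP-D3(BJ)/def2-SVP; the barriers, electronic energies in the gas phase, count from the minimum at the reactant end of the path. From M06-2X/def2-TZVP to ωB97M-V/def2-TZVP this step's barrier goes from 68.0 kcal/mol to 67.2 kcal/mol: by -0.8 kcal/mol. Over 101 steps of the class, computed alike, that change has a median of -0.8 kcal/mol; its middle eight tenths run from -1.9 kcal/mol to +0.4 kcal/mol: this step lies inside that span. Add the class's median to a barrier at M06-2X/def2-TZVP: in eight of ten or more of these steps the sum lay within 1.2 kcal/mol of the barrier at ωB97M-V/def2-TZVP; on a next step of the class allow for as much. For this step too the sum came within the allowance: 67.2 kcal/mol, 0.0 kcal/mol from its barrier at ωB97M-V/def2-TZVP; taken as it is, the barrier at M06-2X/def2-TZVP misses that at ωB97M-V/def2-TZVP by 0.8 kcal/mol; this step is itself among the 101 steps counted.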